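In `C1CC[CH:8]=[C:5]([CH:6]=[CH2:7])C1.c1ccc([CH:2]=[S:1])cc1>>c1ccc([C@@H:2]2[CH2:7][CH:6]=[C:5]3CCCC[C@@H:8]3[S:1]2)cc1`, a phenyl group and one hydrogen sit on C2, the thiocarbonyl carbon, and S1 carries nothing beyond its double bond to C2. On the other partner, C5 stands in a six-membered carbocycle and bears the vinyl group, whose end carbon C7 is a methylene; C8, the neighbouring ring carbon, holds one hydrogen and a ring methylene. The step drawn here, read from left to right, is a hetero-Diels-Alder reaction of a diene with a thiocarbonyl compound. The diene `[CH2:7]=[CH:6][C:5]1=[CH:8]CCCC1` is a cyclohexene with the ring double bond C5-C8 and the vinyl double bond C7-C6, joined through the single bond C6-C5. The thiocarbonyl partner `[S:1]=[CH:2]c1ccccc1` is thiobenzaldehyde. The right side holds one molecule, `[CH:6]1=[C:5]2CCCC[C@@H:8]2[S:1][C@H:2](c2ccccc2)[CH2:7]1`. In it, the new bond C7-C2 joins the methylene end of the diene to the thiocarbonyl carbon, and the new bond C8-S1 joins the ring carbon to sulfur. C2-S1 drops to a single bond, C5-C8 drops to a single bond, and C7-C6 drops to a single bond. C6-C5 rises to a double bond. The atoms S1, C2, C7, C6, C5 and C8 make up a new six-membered ring, which shares the bond between C5 and C8 with the carbocycle. In the product, C2 carries the phenyl group, one hydrogen, S1 and C7, while C8 carries one hydrogen, S1, C5 and a ring methylene; both are stereocentres, each with the configuration drawn. C7 is a methylene between C2 and C6, C6 holds one hydrogen, and C5 holds none. All energies are electronic energies in the gas phase; a reaction energy is the difference between the separate, relaxed molecules of the two sides; the geometries come from B3LYP-D3(BJ)/def2-SVP and stay the same at both levels. At B3LYP/def2-SVP this step's reaction energy is -23.1 kcal/mol; at B3LYP-D3(BJ)/def2-SVP it is -36.4 kcal/mol, a shift of -13.3 kcal/mol. For this class (160 counted steps), the median shift is -11.5 kcal/mol and eight of ten fall between -14.2 kcal/mol and -7.9 kcal/mol; this step is among those counted and lies inside that span. For a further step in this class, its reaction energy at B3LYP/def2-SVP less 11.5 kcal/mol stands for the one at B3LYP-D3(BJ)/def2-SVP, give or take 3.6 kcal/mol, as far as that span reaches from the median; that margin is on the change of level alone. On this step: -23.1 kcal/mol less 11.5 kcal/mol gives -34.6 kcal/mol, where B3LYP-D3(BJ)/def2-SVP gives -36.4 kcal/mol, 1.8 kcal/mol away, inside the margin; if the 11.5 kcal/mol is left out, the gap comes to 13.3 kcal/mol.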